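`CC(=O)N[CH:10]=[CH2:6].Clc1ccc([C:1](=[O:9])[O:5][OH:3])cc1>>CC(=O)N[C@H:10]1[CH2:6][O:3]1.Clc1ccc([C:1]([OH:9])=[O:5])cc1`

`CC(=O)N[CH:10]=[CH2:6].Fc1c(F)c(F)c([C:1](=[O:9])[O:5][OH:3])c(F)c1F>>CC(=O)N[C@H:10]1[CH2:6][O:3]1.Fc1c(F)c(F)c([C:1]([OH:9])=[O:5])c(F)c1F`

Each of the two reactions drawn here, read from left to right, is an epoxidation of an alkene by a peracid (the Prilezhaev reaction).

Same in both members: the alkene partner and the peroxy acid unit. The alkene is an acetamide whose nitrogen carries a vinyl group; C10 is the alkene carbon bonded to that nitrogen, and C6 is the methylene end. The oxidant is an aromatic peracid: C1 is the carbonyl carbon, O9 its carbonyl oxygen, O5 the peroxy oxygen bonded to C1, O3 the outer peroxy oxygen, and H3 the hydrogen on O3.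

The bond changes are common to both members. C6-O3 forms and C10-O3 forms, closing a three-membered ring of C6, C10 and O3. C6-C10 drops to a single bond. O3-O5 breaks and O3-H3 breaks. H3-O9 forms. O5-C1 rises to a double bond, and C1-O9 drops to a single bond.

The one thing changed is the aryl group on C1. The 4-chlorophenyl member has a single chlorine on its ring, para to the ring carbon bonded to C1. The pentafluorophenyl member has fluorine on all five of the other ring carbons. The group is bonded to C1, an atom at which no bond forms or breaks as drawn, and it stands next to O5 and O9; O3, C6 and C10 are further off.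

Products for each member: the epoxide with the acetamide nitrogen on C10, plus the carboxylic acid that keeps that member's aryl group.

Gaps of 1.0 kcal/mol or less are left uncalled; the geometries come from B3LYP-D3(BJ)/def2-SVP for both levels; electronic energy and the gas phase apply to every barrier here; a barrier means, for both members, the height above the separated molecules.

The 4-chlorophenyl member comes to a barrier of 8.0 kcal/mol at B3LYP-D3(BJ)/def2-SVP, the pentafluorophenyl member to one of 7.3 kcal/mol, a gap of 0.7 kcal/mol: too close to call.

The barriers at B3LYP-D3(BJ)/def2-TZVP are 10.2 kcal/mol for the 4-chlorophenyl member and 7.6 kcal/mol for the pentafluorophenyl member: the two lie 2.6 kcal/mol apart, and the pentafluorophenyl member has the lower barrier.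

From B3LYP-D3(BJ)/def2-SVP to B3LYP-D3(BJ)/def2-TZVP the 4-chlorophenyl member's barrier moves by +2.2 kcal/mol and the pentafluorophenyl member's by +0.3 kcal/mol; taken as the pentafluorophenyl member's barrier less the 4-chlorophenyl member's, the gap is -0.7 kcal/mol at B3LYP-D3(BJ)/def2-SVP and -2.6 kcal/mol at B3LYP-D3(BJ)/def2-TZVP, a move of 1.9 kcal/mol.

Among 551 counted pairs that 404 reactions of the class form, a single barrier moves by a median of 1.8 kcal/mol, the gap of a pair by a median of 0.5 kcal/mol, signs left aside; eight of ten gaps stay within 1.0 kcal/mol; 390 of the pairs have a gap that is called at B3LYP-D3(BJ)/def2-SVP: at B3LYP-D3(BJ)/def2-TZVP the order is kept in 355 of these, turned round in none and too close to call in 35; the count takes in this pair too.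

As for a further pair of this class, carry the gap over from B3LYP-D3(BJ)/def2-SVP to B3LYP-D3(BJ)/def2-TZVP unchanged and allow 1.0 kcal/mol, which covers eight cases of ten; the barriers themselves move at least twice as far: 1.8 kcal/mol in the median against 0.5 kcal/mol; the 1.0 kcal/mol comes from the spread of the gaps' moves and says nothing of the error of either level.

This pair's gap moves by 1.9 kcal/mol, beyond the allowance of 1.0 kcal/mol; too close to call at B3LYP-D3(BJ)/def2-SVP, the pair's order is called at B3LYP-D3(BJ)/def2-TZVP: the pentafluorophenyl member has the lower barrier.

How often such an estimate holds was counted on some computed cases of the class; for further cases it may hold less often.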